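`COc1ccc([C:8]2=[CH:9][O:5][C@@H:2]2C)cc1`

A methoxyphenyl group sits on C8, a methyl group and a hydrogen sit on C2, and a single hydrogen sits on C9, with O5 linking C9 to C2. The reaction as drawn is `COc1ccc([C:8]2=[CH:9][O:5][C@@H:2]2C)cc1>>COc1ccc(/[C:8]([CH:9]=[O:5])=[CH:2]/C)cc1`.

The molecule on the left holds a four-membered ring, and the molecule on the right holds none. Reading across the arrow, O5-C2 breaks. O5-C9 rises to a double bond, C8-C2 rises to a double bond, and C9-C8 drops to a single bond.

As drawn, from left to right, this step is a four-electron ring opening of a 2H-oxete.

How high is the barrier to this change, and what happens to the number when the kind of energy changes? A starting convention is needed. Unless something else is named, an energy here is an electronic energy at ωB97M-V/def2-TZVP on geometries from B3LYP-D3(BJ)/def2-SVP in the gas phase, and a barrier is counted from the minimum at the reactant end of the path. Counted in this way, the computed path has a 31.8 kcal/mol barrier in electronic energy above the minimum at the reactant end of the path at ωB97M-V/def2-TZVP//B3LYP-D3(BJ)/def2-SVP in the gas phase.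

What does the zero-point energy do to that climb? The calculation now places the step at a 30.0 kcal/mol barrier in electronic energy with zero-point energy above the minimum at the reactant end of the path at ωB97M-V/def2-TZVP//B3LYP-D3(BJ)/def2-SVP in the gas phase. Seen as a shift, going from electronic energy to electronic energy with zero-point energy at B3LYP-D3(BJ)/def2-SVP in the gas phase lowers the barrier, counted from the minimum at the reactant end of the path, by 1.8 kcal/mol.

And the enthalpy? The step has a 30.0 kcal/mol barrier in enthalpy above the minimum at the reactant end of the path at ωB97M-V/def2-TZVP//B3LYP-D3(BJ)/def2-SVP in the gas phase. As a shift, going from electronic energy to enthalpy at B3LYP-D3(BJ)/def2-SVP in the gas phase lowers the barrier, counted from the minimum at the reactant end of the path, by 1.8 kcal/mol.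

The next quantity is the one most often meant by the word barrier. The free energy of activation is the difference in free energy between the transition state and the reactant, the quantity that fixes the rate constant of the step. With all modes treated as harmonic, the step has a 30.1 kcal/mol barrier in free energy (harmonic, 1 atm) above the minimum at the reactant end of the path at ωB97M-V/def2-TZVP//B3LYP-D3(BJ)/def2-SVP in the gas phase. Seen as a shift, going from electronic energy to free energy (harmonic, 1 atm) at B3LYP-D3(BJ)/def2-SVP in the gas phase lowers the barrier, counted from the minimum at the reactant end of the path, by 1.7 kcal/mol.

What becomes of this free energy when the low modes get their own treatment? The computed step then has a 30.0 kcal/mol barrier in free energy (low modes after Grimme, 1 atm) above the minimum at the reactant end of the path at ωB97M-V/def2-TZVP//B3LYP-D3(BJ)/def2-SVP in the gas phase. As a shift, going from electronic energy to free energy (low modes after Grimme, 1 atm) at B3LYP-D3(BJ)/def2-SVP in the gas phase lowers the barrier, counted from the minimum at the reactant end of the path, by 1.8 kcal/mol.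

One choice remains open: the standard state. With harmonic modes, the step has a 30.1 kcal/mol barrier in free energy (harmonic, 1 M) above the minimum at the reactant end of the path at ωB97M-V/def2-TZVP//B3LYP-D3(BJ)/def2-SVP in the gas phase. With the low modes treated after Grimme, it has a 30.0 kcal/mol barrier in free energy (low modes after Grimme, 1 M) above the minimum at the reactant end of the path at ωB97M-V/def2-TZVP//B3LYP-D3(BJ)/def2-SVP in the gas phase. The two shifts read the same way: going from electronic energy to free energy (harmonic, 1 M) at B3LYP-D3(BJ)/def2-SVP in the gas phase lowers the barrier, counted from the minimum at the reactant end of the path, by 1.7 kcal/mol, and going from electronic energy to free energy (low modes after Grimme, 1 M) at B3LYP-D3(BJ)/def2-SVP in the gas phase lowers the barrier, counted from the minimum at the reactant end of the path, by 1.8 kcal/mol.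

Where does the step lead, once the ring has opened?

The path has a reaction energy in electronic energy between the minima at the two ends of the path at ωB97M-V/def2-TZVP//B3LYP-D3(BJ)/def2-SVP in the gas phase that comes to -19.0 kcal/mol.

It also has a reaction energy in electronic energy between the minima at the two ends of the path at B3LYP-D3(BJ)/def2-SVP in the gas phase that comes to -21.7 kcal/mol.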